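First sight of the structures: `O=C(Nn1c(COc2ccccc2C2=NO[C@@H](c3ccc(Cl)cc3Cl)C2)nnc1[S@:2]([CH2:7][CH:3]=[CH2:1])=[O:5])c1ccccc1>>n1nc(COc2c(C3=NO[C@H](C3)c3ccc(cc3Cl)Cl)cccc2)n(NC(c2ccccc2)=O)c1[S:2][O:5][CH2:1][CH:3]=[CH2:7]`. The forecaster reasoned that the carbon-sulfur bond should be weak and the shift thermally easy. In kind, the step is a [2,3]-sigmatropic shift of an allyl sulfoxide. In the reactant O5 is bonded to S2 alone, and in the product it is bonded to S2 and C1. C1-O5 forms and C7-S2 breaks, while S2-O5 and C1-C3 each drop to a single bond and C3-C7 becomes double.

The forecaster argued that allyl aryl sulfoxides would racemise near room temperature or somewhat above it. It inferred a first value for the barrier from that thought. The electron-poor triazole ring on sulfur should weaken the carbon-sulfur bond slightly. That ring should also make the sulfoxide oxygen a little less nucleophilic. The amide hydrogen might hold O5 back in the reactant and raise the barrier slightly. The forecaster concluded that these effects would roughly cancel. The forecaster reasoned that C7-S2 would stretch at the transition state, since bonds to sulfur would be long and would stay long there. The forecaster pictured C1-O5 at the transition state as short of a formed bond but clearly bonding.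

Behind geometries and energies stands OrbMol v2 (a neural network potential). The scale is gas-phase electronic energy, from the reactant-side minimum, unless said otherwise. For the shift itself the calculation finds a 24.5 kcal/mol barrier, and the blind guess of 21.0 kcal/mol for the barrier turned out 3.5 kcal/mol too low. The step carries a -2.6 kcal/mol reaction energy from one end of the path to the other. The path started from a single starting conformer.

The geometry comes next. GFN2-xTB provided the Wiberg bond orders. The bond that forms and the bond that breaks show C1-O5 with a bond order of 0.33 at the transition state and C7-S2 with a bond order of 0.34. Beside them stand S2-O5 with a bond order of 1.55, C3-C7 with a bond order of 1.51 and C1-C3 with a bond order of 1.45.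

The computed lengths give the remaining comparison. The carbon-sulfur bond appears as C7-S2 at 1.83 Å at the reactant end of the path. The same bond then appears as C7-S2 at 2.44 Å at the saddle point; the guess of 2.35 Å for C7-S2 lay 0.09 Å too short. The new carbon-oxygen bond appears as C1-O5 at 1.45 Å in the path's last minimum. The saddle point itself has C1-O5 measuring 2.03 Å at the saddle point; the guess of 2.10 Å for C1-O5 lay 0.07 Å too long. The potential imitates ωB97M-V with def2-TZVPD. To agree with DFT on steps of this kind, the energy of the saddle point was lowered by three tenths of a kcal/mol. The sign of the gas-phase reaction energy is no guide to solution, where an allylic sulfoxide is as a rule favoured over its sulfenate, though less so with an electron-poor ring on sulfur.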